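`CC(=O)[CH:2]=[N+:8]=[N-:1].c1cc(C[C:5]#[CH:4])co1`

The question is how the barrier of one ring-forming addition, a diazo compound adding across the triple bond of a single alkyne, depends on the group on C2, and what changes along with it.

The diazo carbon C2 carries a hydrogen and the group that varies. It is bonded to the central nitrogen N8, which bears the positive formal charge, and N8 is bonded to the terminal nitrogen N1, which bears the negative one. In the acetyl member the two partners are `CC(=O)[CH:2]=[N+:8]=[N-:1]` and `c1cc(C[C:5]#[CH:4])co1`. The alkyne is the same in all four members: its terminal carbon C4 carries a hydrogen, and its inner carbon C5 carries a methylene group joined to a furan ring. The reaction as drawn is `CC(=O)[CH:2]=[N+:8]=[N-:1].c1cc(C[C:5]#[CH:4])co1>>CC(=O)[C@@H:2]1[N:8]=[N:1][C:5](Cc2ccoc2)=[CH:4]1`. Two bonds form, C2-C4 and N1-C5, and the reacting atoms form a ring of five atoms at the transition state. C2-N8 drops to a single bond, and C4-C5 drops to a double bond. The product `CC(=O)[C@H:2]1[CH:4]=[C:5](Cc2ccoc2)[N:1]=[N:8]1` contains a five-membered ring of C2, N8, N1, C5 and C4. In that ring C2 is a saturated carbon that keeps its hydrogen and its group, N8 and N1 are joined by a double bond, and C4 and C5 are joined by a double bond.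

The acetyl diazo compound is replaced by `CC[CH:2]=[N+:8]=[N-:1]` in the ethyl member, `C[CH:2]=[N+:8]=[N-:1]` in the methyl member and `COC(=O)[CH:2]=[N+:8]=[N-:1]` in the methoxycarbonyl member. As drawn, the four fall into two pairs. In the ethyl and the methyl member a saturated carbon is attached to C2, and the ethyl group is the methyl group extended by one methylene. In the acetyl and the methoxycarbonyl member the atom attached to C2 is a carbonyl carbon, which bears a methyl group in the first and a methoxy oxygen in the second. C2 is one end of the new bond C2-C4, so the varied group stands directly on a reacting atom. N1-C5 forms at the other end of the diazo unit, with N8 between N1 and C2.

From the structures alone, the forecaster reasoned that the barrier would depend on how much electron density the group would leave on C2 and how high the filled frontier orbital of the dipole would sit. The forecaster thought that the alkyl groups would push density toward C2, and that they would raise that orbital and make addition to this plain alkyne easier. The forecaster judged that ethyl would be a slightly better donor than methyl, and it expected ethyl to have the lowest barrier with methyl just above it. The carbonyl groups should do the opposite: they should pull density from C2 into the carbon-oxygen bond, and they should stabilize the starting dipole and lower its filled orbital. Between these two, the forecaster argued that the acetyl group would be the stronger acceptor. The alkoxy oxygen of the ester group was thought to feed its lone pair back into the carbonyl and to blunt its pull on C2. The forecaster expected that the methoxycarbonyl member would lie below the acetyl member, and that the acetyl member would have the highest barrier of the four.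

For the numbers, what follows is electronic energy at ωB97M-V/def2-TZVP on geometries from B3LYP-D3(BJ)/def2-SVP in the gas phase, with each barrier counted from the separated molecules, wherever nothing else is named. The blind forecast that the barriers would rise in the order the ethyl member, the methyl member, the methoxycarbonyl member and the acetyl member does not hold: in rising order of the barrier in electronic energy above the separated molecules at ωB97M-V/def2-TZVP//B3LYP-D3(BJ)/def2-SVP in the gas phase: the ethyl member, 13.5 kcal/mol, and the methyl member, 14.1 kcal/mol, about the same; the acetyl member, 17.0 kcal/mol; the methoxycarbonyl member, 18.7 kcal/mol. Across the series the calculation finds a range of 5.2 kcal/mol between the lowest and the highest value of the barrier in electronic energy above the separated molecules at ωB97M-V/def2-TZVP//B3LYP-D3(BJ)/def2-SVP in the gas phase in the series. Beside it stands a range of 3.9 kcal/mol between the lowest and the highest value of the barrier in electronic energy above the separated molecules at B3LYP-D3(BJ)/def2-SVP in the gas phase in the series. The transition states of the acetyl and the methoxycarbonyl members are s-trans: the non-reacting carbonyl group on C2 has its oxygen on the side of its bond to C2 away from the double bond C2-N8.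

Which other quantity changes from member to member along with these barriers? One quantity at a time is the way to ask, and the reaction energies come up for inspection here. In rising order of the reaction energy in electronic energy between the separate, relaxed molecules of the two sides at ωB97M-V/def2-TZVP//B3LYP-D3(BJ)/def2-SVP in the gas phase: the ethyl member, -61.2 kcal/mol, and the methyl member, -60.9 kcal/mol, about the same; the acetyl member, -51.3 kcal/mol; the methoxycarbonyl member, -49.1 kcal/mol. Does the reaction energy go along with the barrier here? Among the four members, in every pair that differs in both, the lower barrier in electronic energy above the separated molecules at ωB97M-V/def2-TZVP//B3LYP-D3(BJ)/def2-SVP in the gas phase goes with the lower reaction energy between the separate, relaxed molecules of the two sides.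

Now the length of C2-C4. In rising order of the length of C2-C4 at the transition state: the acetyl member, 2.20 Å, and the methoxycarbonyl member, 2.20 Å, about the same; the ethyl member, 2.25 Å, and the methyl member, 2.25 Å, about the same. Does the C2-C4 distance at the transition state go along with the barrier? Among the four members, in every pair that differs in both, the lower barrier in electronic energy above the separated molecules at ωB97M-V/def2-TZVP//B3LYP-D3(BJ)/def2-SVP in the gas phase goes with the longer C2-C4 distance at the transition state; in one further pair the barrier differs though that distance does not.

Now the length of N1-C5. In rising order of the length of N1-C5 at the transition state: the acetyl member, 2.26 Å, and the methoxycarbonyl member, 2.27 Å, about the same; the ethyl member, 2.38 Å, and the methyl member, 2.38 Å, about the same. Does the N1-C5 distance at the transition state go along with the barrier? Among the four members, in every pair that differs in both, the lower barrier in electronic energy above the separated molecules at ωB97M-V/def2-TZVP//B3LYP-D3(BJ)/def2-SVP in the gas phase goes with the longer N1-C5 distance at the transition state; in one further pair the barrier differs though that distance does not.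

Bond orders are Wiberg bond orders in the IAO basis, at B3LYP-D3(BJ)/def2-SVP. Take the two carbonyl members: C2-C4 has made 31% of its change in bond order at the transition state of the acetyl member, and N1-C5 has made 25% of its change in bond order. Beside it, C2-C4 has made 32% of its change in bond order at the transition state of the methoxycarbonyl member, and N1-C5 has made 26% of its change in bond order. For the two alkyl members, C2-C4 has made 29% of its change in bond order at the transition state of the methyl member, and N1-C5 has made 21% of its change in bond order. Alongside that, C2-C4 has made 29% of its change in bond order at the transition state of the ethyl member, and N1-C5 has made 21% of its change in bond order. Seen along the whole path, the transition state is early in all four members.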